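What barrier does the step `CC(C)[C:9]#[N+:3][O-:8].CC[C:4]#[C:5]C>>CC[c:4]1[c:9](C(C)C)[n:3][o:8][c:5]1C` have, and what does its transition state look like?

The forecaster could see the structures, the changing bonds, the level and the medium; it could see no number of the calculation. The step drawn here, read from left to right, is a 1,3-dipolar cycloaddition of a nitrile oxide to an alkyne. Partner A is `CC(C)[C:9]#[N+:3][O-:8]`, which bears N3, O8 and C9, and partner B is `C[C:5]#[C:4]CC`, which bears C4 and C5. Partner A ends in C9, which carries an isopropyl group, and in O8, with N3 between them. Partner B has its triple bond between C4, which carries an ethyl group, and C5, which carries a methyl group. Two bonds must form, C9-C4 and O8-C5. The product then has a five-membered ring.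

The forecaster reasoned that partner B carried only alkyl groups and lacked activation. It reasoned that the two partners offered no strong pairing of donor and acceptor, and it expected this lack to raise the barrier moderately. The forecaster mistook the carbon end of partner A for the more nucleophilic terminus, which in a nitrile oxide is the oxygen, and so thought the carbon's new bond should be the shorter of the two at the saddle point. The forecaster judged the oxygen end a hard terminus, and it expected the bond to C5 to stay the longer one. The forecaster pictured both triple bonds as only slightly bent and stretched at that point. It judged both forming bonds to be still distant from their final lengths, and it concluded that the transition state should be early.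

The calculation locates a saddle point with a single imaginary frequency of 401i cm-1, and along the path the bonds change in one stage. The optimised structure has C9-C4 at 2.24 Å at the transition state, and the forecast of 2.25 Å for C9-C4 is 0.01 Å longer than the calculated value and counts as a hit. On the oxygen side it has O8-C5 at 2.35 Å. The forecast of 2.45 Å for O8-C5 is 0.10 Å longer than the calculated value and counts as a hit. The finished ring carries C9-C4 at 1.44 Å at the product end of the path and O8-C5 at 1.35 Å.

Lengths are one measure of progress, and bond orders are another. Bond orders are Wiberg bond orders in the IAO basis and charges are IAO charges, at B3LYP-D3(BJ)/def2-SVP. The saddle point carries a C9-C4 bond order of 0.26 at the transition state and an O8-C5 bond order of 0.19. Inside the partners, it shows an N3-O8 bond order of 1.40, a C9-N3 bond order of 2.13 and a C4-C5 bond order of 2.53. As for the motion across the saddle point, C9-C4 makes up 64% of the stretching of the two forming bonds in the imaginary mode, and O8-C5 makes up 36% of the stretching of the two forming bonds in the imaginary mode. Measured against the whole path, C9-C4 stands at 22% of its change in bond order at the transition state, and O8-C5 stands at 16% of its change in bond order. How far along is the saddle point as a whole? On average the two forming bonds stand at 19% of their change in bond order. The blind forecast that the transition state would be early holds: the saddle point is early.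

That leaves the energy. What follows is electronic energy at PBE0-D3(BJ)/def2-TZVP on geometries from B3LYP-D3(BJ)/def2-SVP in the gas phase, with each barrier counted from the complex of the two partners, wherever nothing else is named. Between the two ends of the path the calculation has a -77.6 kcal/mol reaction energy in electronic energy between the minima at the two ends of the path at PBE0-D3(BJ)/def2-TZVP//B3LYP-D3(BJ)/def2-SVP in the gas phase. For the cost of reaching the saddle-point geometry, the electronic distortion energy of partner B at B3LYP-D3(BJ)/def2-SVP in the gas phase, 8.2 kcal/mol, is smaller than that of partner A, 17.2 kcal/mol. Against that cost stands an electronic interaction energy of -13.3 kcal/mol between the two distorted partners at the transition state at B3LYP-D3(BJ)/def2-SVP in the gas phase. Turning to the height of the saddle point above the complex, keeping the structures of the saddle point and of the minima on both sides as B3LYP-D3(BJ)/def2-SVP gave them, the barrier in electronic energy above the complex of the two partners in the gas phase is 18.6 kcal/mol at B3LYP-D3(BJ)/def2-SVP, 24.3 kcal/mol at M06-2X/def2-TZVP, 18.8 kcal/mol at PBE0-D3(BJ)/def2-SVP, 21.4 kcal/mol at ωB97M-V/def2-TZVP and 19.5 kcal/mol at PBE0-D3(BJ)/def2-TZVP. The blind forecast of 16.0 kcal/mol for the barrier in electronic energy above the complex of the two partners at PBE0-D3(BJ)/def2-TZVP//B3LYP-D3(BJ)/def2-SVP in the gas phase lies 3.5 kcal/mol under the calculated value.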